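`Cl[C:1]#[N+:3][N-:8]c1ccccc1.C1C[C:9](=[O:2])C1`

The ring in which the bonds change has five atoms, C1, N3, N8, C9 and O2, and the reaction that closes it is `Cl[C:1]#[N+:3][N-:8]c1ccccc1.C1C[C:9](=[O:2])C1>>Cl[C:1]1=[N:3][N:8](c2ccccc2)[C:9]2(CCC2)[O:2]1`. As drawn, from left to right, this step is a 1,3-dipolar cycloaddition of a nitrile imine to a carbonyl group. Partner A is `Cl[C:1]#[N+:3][N-:8]c1ccccc1`, which bears C1, N3 and N8, and partner B is `[O:2]=[C:9]1CCC1`, which bears O2 and C9.

As drawn, two bonds form, C1-O2 and N8-C9, and none breaks. C1-N3 drops from a triple to a double bond, and O2-C9 drops to a single bond. A chlorine atom stands on C1, a phenyl group stands on N8, and C9 is a member of the four-membered ring of partner B.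

How long are the new bonds at the saddle point? The optimised structure has 2.02 Å for C1-O2 and 2.28 Å for N8-C9 at the transition state. The finished ring has C1-O2 at 1.35 Å at the product end of the path and N8-C9 at 1.46 Å.

How far has each bond come by the saddle point? By bond order is meant the Wiberg bond order in the IAO basis, by charge the IAO charge, at B3LYP-D3(BJ)/def2-SVP. The new bonds show C1-O2 with a bond order of 0.27 at the transition state and N8-C9 with a bond order of 0.24. The two forming bonds have made 25% of their change in bond order on average, and C1-O2 and N8-C9 are about equally far along at the transition state. The bonds already present in the ring atoms stand at C1-N3 with a bond order of 2.01 at the transition state, O2-C9 with a bond order of 1.60 and N3-N8 with a bond order of 1.33. This is an early transition state, and the path has a single stage. The saddle point has a single imaginary frequency of 317i cm-1.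

How high is the climb to that point? Energies are given in electronic energy at ωB97M-V/def2-TZVP//B3LYP-D3(BJ)/def2-SVP in the gas phase, unless something else is named, and a barrier is counted from the complex of the two partners. The calculation arrives at a barrier in electronic energy above the complex of the two partners at ωB97M-V/def2-TZVP//B3LYP-D3(BJ)/def2-SVP in the gas phase that comes to 14.0 kcal/mol.

Which partner gives electrons on the way up? Partner A has given up 0.05 e of charge at the transition state, and partner B has taken up 0.05 e of charge at the transition state. Which pairing of frontier orbitals has the narrower gap? The gap from the HOMO of partner B to the LUMO of partner A at B3LYP-D3(BJ)/def2-SVP, 4.4 eV, is smaller than the gap from the HOMO of partner A to the LUMO of partner B at B3LYP-D3(BJ)/def2-SVP, 5.4 eV.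

What does it cost to bend each partner into shape? The electronic distortion energy of partner B at B3LYP-D3(BJ)/def2-SVP in the gas phase, 5.3 kcal/mol, is smaller than that of partner A, 14.1 kcal/mol. Against that cost stands an electronic interaction energy of -15.9 kcal/mol between the two distorted partners at the transition state at B3LYP-D3(BJ)/def2-SVP in the gas phase.

Where does the step end, once the ring is closed? The path finishes with a -50.4 kcal/mol reaction energy in electronic energy between the minima at the two ends of the path at ωB97M-V/def2-TZVP//B3LYP-D3(BJ)/def2-SVP in the gas phase.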